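Groups on the reacting atoms can be read straight from the drawing of the step: `C[c:11]1[n:4][cH:7][cH:9][n:6][n:5]1.C[C:8]([N+](=O)[O-])=[CH2:1]>>C[C@:11]12[N:4]=[CH:7][C@H:9]([N:6]=[N:5]1)[C@@:8](C)([N+](=O)[O-])[CH2:1]2`. The step drawn here, read from left to right, is a Diels-Alder reaction of an azine with an alkene or allene. The azine `C[c:11]1[n:4][cH:7][cH:9][n:6][n:5]1` is a ring of six atoms, three of them nitrogen, N4, N5 and N6, and three of them carbon, C7, C9 and C11. Its reacting atoms stand opposite each other across that ring: C11 carries a methyl group and C9 a hydrogen. The alkene `[CH2:1]=[C:8](C)[N+](=O)[O-]` has a methylene end, C1, and at its other end C8 carries a methyl group and a nitro group. On the product side stands one molecule, `C[C@:11]12[CH2:1][C@:8](C)([N+](=O)[O-])[C@H:9]([CH:7]=[N:4]1)[N:6]=[N:5]2`. Two bonds form: C11-C1 joins the ring carbon with the methyl group to the methylene end, and C9-C8 joins the ring carbon with the hydrogen to the carbon with the nitro group. No link between two atoms is gone; the old bonds change in order. C1-C8 drops to a single bond. In the former ring, C11-N4, C11-N5, N6-C9 and C7-C9 drop to single bonds, while N5-N6 and N4-C7 each rise to a double bond. C11 and C9 are joined by three bridges of two atoms each: N4 and C7, N5 and N6, C1 and C8. C11, C9 and C8 are each drawn as stereocentres. Throughout this class two molecules become one; a reaction energy here is the product side's energy less the reactant side's, taken between the separate, relaxed molecules of the two sides; geometries, harmonic frequencies and energies are all computed at B3LYP-D3(BJ)/def2-SVP in the gas phase. A correction of +3.9 kcal/mol leads from this step's reaction energy of -13.9 kcal/mol in electronic energy to -10.0 kcal/mol with zero-point energy. The correction is a change in zero-point energy, the energy that every vibration keeps even at absolute zero: two molecules end as one, so free motion has turned into further vibrations, and the product side holds more zero-point energy. Across all classes, over 22,029 computed steps in which two molecules become one (none larger than 28 non-hydrogen atoms), +4.5 kcal/mol is the median correction, and from +3.4 kcal/mol to +5.6 kcal/mol lie four in five; where no class is known, add 4.5 kcal/mol to the electronic reaction energy and keep a margin of 1.1 kcal/mol. That margin comes from the classes counted, most of them cycloadditions, and holds less often outside them. Among 586 counted steps of this class the median correction is +4.1 kcal/mol; +3.6 kcal/mol to +4.6 kcal/mol holds four in five; the step told here stands inside that range. On a further step of the class the estimate of the reaction energy with zero-point energy is its electronic reaction energy plus 4.1 kcal/mol, give or take 0.5 kcal/mol, that range's farthest reach from its median; both margins are on the correction between the two kinds of energy, neither on the level's own error. For this step the coarser estimate is -9.4 kcal/mol, the computed value -10.0 kcal/mol: 0.6 kcal/mol away, inside the coarser rule's margin of 1.1 kcal/mol. By the class's rule the estimate is -13.9 kcal/mol plus 4.1 kcal/mol, or -9.8 kcal/mol: a gap of 0.2 kcal/mol to the computed -10.0 kcal/mol, inside that rule's margin of 0.5 kcal/mol; on this step the class's rule is the closer of the two.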